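`CC[C@@H]1[N:3]([CH3:4])[CH2:7]1`

Read from the drawing, the reactant is a saturated three-membered ring of one nitrogen and two carbons: the ring nitrogen N3 carries a methyl group, whose carbon is C4; the ring carbon C7 is a methylene; and the third ring atom, unlabelled and bonded to both N3 and C7, carries an ethyl group and one hydrogen: `CC[C@@H]1[N:3]([CH3:4])[CH2:7]1>>CC[C@@H]1[N+:3]([CH2-:4])=[CH:7]1.[H][H]`. A class here gathers steps in which the same bonds change; in this step a hydrogen-hydrogen bond forms, two carbon-hydrogen bonds break and a carbon-nitrogen single bond becomes a double bond; its fellow members are steps that start from one molecule, from two public data sets, recomputed here. Membership goes by the changing bonds and by which of them share an atom, not by what else the molecule bears; the largest member has 7 non-hydrogen atoms. The two carbons that react are both bonded directly to N3, one outside the ring and one inside it. One hydrogen comes from each: C4-H4 breaks at the methyl carbon, and C7-H7 breaks at the ring methylene. The two hydrogens H4 and H7 become bonded to each other as H7-H4 forms, and this new bond is the whole of the second product, molecular hydrogen, `[H][H]`. One molecule thus gives two. The other product, `[CH2-:4][N+:3]1=[CH:7][C@@H]1CC`, is new in its ring and in its charges: as drawn, a double bond joins N3 to C7 inside the three-membered ring, and C7 bears one hydrogen. N3 now carries a formal positive charge, and C4, a methylene end with two hydrogens, carries a formal negative charge. In this class one molecule passes through the saddle point; its barriers here are measured from the minimum at the reactant end of the path, at B3LYP-D3(BJ)/def2-SVP, on that level's own geometries and harmonic frequencies, the gas ideal at 1 atm, 298.15 K. To the electronic barrier are added the changes in zero-point energy and thermal enthalpy and the entropy term, which is minus the temperature times the change in entropy. In free energy the barrier of this step reads 75.0 kcal/mol, in electronic energy 80.7 kcal/mol: they differ by the correction, -5.7 kcal/mol. 40 of this class's steps give a median correction of -5.8 kcal/mol; their middle four fifths span -6.7 kcal/mol to -4.6 kcal/mol; the step told here lies inside that range. With only the electronic barrier of a further step in hand: take off 5.8 kcal/mol, keep 1.2 kcal/mol as margin; at least four of five counted steps lay inside. Tried on this step: 80.7 kcal/mol with 5.8 kcal/mol taken off comes to 74.9 kcal/mol; the calculation gives 75.0 kcal/mol: 0.1 kcal/mol off, inside the margin. B3LYP-D3(BJ)/def2-SVP puts this step's electronic barrier too low: on the same geometries ωB97M-V/def2-TZVP gives 89.0 kcal/mol.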